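A: On seeing `C=[N:3][C:9](C)(N(C)C)[NH:2][CH3:1]>>C=[N:3][CH3:1].[H]/[N:2]=[C:9](\C)N(C)C`, the forecaster thought of a fragmentation centred on C9.

B: What sits on C9 in the drawing?

A: Four groups: N2, N3, a methyl group and a dimethylamino group. N2 bears one hydrogen and the methyl carbon C1. N3 is doubly bonded to a methylene end.

B: And on the right of the arrow?

A: Two molecules. `C=[N:3][CH3:1]` holds N3, now bound to C1 and still doubly bonded to its methylene end. `[H]/[N:2]=[C:9](\C)N(C)C` holds N2 and C9, with the dimethylamino group and the methyl group still on C9.

B: Which bonds have to change to get there?

A: C1-N3 forms. N2-C1 breaks. C9-N3 breaks. C9-N2 rises to a double bond. The reacting atoms N2, C9, N3 and C1 form a ring of four atoms at the transition state.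

B: What did the forecaster make of that ring?

A: It reasoned that the methyl carbon must bind both nitrogens at once through a single lobe. The forecaster argued that the four-centred ring would set the barrier.

B: Do the groups around C9 help?

A: The forecaster argued that the dimethylamino group and the methyl group on C9 would stabilise the developing amidine, and that the lone pair on N2 would push out N3. It assumed that the imine carbon on N3 would make N3 a weaker nucleophile than an amine nitrogen. The forecaster concluded that the groups would help somewhat and would leave the intrinsic cost in place.

B: What picture of the saddle point came of that?

A: The forecaster pictured the methyl carbon midway between the two nitrogens, with two partial bonds of like length. It expected a central position along the path. It guessed a figure for the barrier from that picture.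

B: Take the forming bond. What does the optimised path have for it?

A: The computed path has C1-N3 at 1.45 Å at the product end of the path and C1-N3 at 1.96 Å at the transition state. The forecast of 2.05 Å for C1-N3 is 0.09 Å longer than the calculated value and counts as a hit.

B: And N2-C1, the bond to the departing methyl carbon?

A: Here the optimised structures have N2-C1 at 1.45 Å at the reactant end of the path and N2-C1 at 2.18 Å at the transition state. The forecast of 2.05 Å for N2-C1 is 0.13 Å shorter than the calculated value and counts as a hit.

B: Put those two side by side.

A: N2-C1 at the transition state, 2.18 Å, is longer than C1-N3, 1.96 Å.

B: What about the third bond, the one that frees the two molecules from each other?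

A: For that one the geometries give C9-N3 at 1.47 Å at the reactant end of the path and C9-N3 at 1.54 Å at the transition state.

B: How far has each bond come in terms of bonding?

A: One definition comes in here: by bond order is meant the Wiberg bond order in the IAO basis, by charge the IAO charge, at B3LYP-D3(BJ)/def2-SVP. The saddle point carries a bond order of 0.50 for C1-N3 at the transition state, a bond order of 0.44 for N2-C1 and a bond order of 0.82 for C9-N3. Beside these stands a bond order of 1.11 for C9-N2.

B: And as shares of the whole change?

A: C1-N3 stands at 48% of its change in bond order, and N2-C1 stands at 58% of its change in bond order. C9-N3 stands at 14% of its change in bond order. On average the three forming and breaking bonds stand at 40% of their change in bond order. The blind forecast that the transition state would be central does not hold: this is an early transition state.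

B: Which bonds hang back along the path?

A: Along the path C9-N3 lags behind N2-C1, and along the path C1-N3 changes before C9-N3. Along the path the bonds change in one stage.

B: What do the two nitrogens do with their charge?

A: The calculation has a charge of -0.39 e on N2 at the reactant end of the path and a charge of -0.56 e on N2 at the transition state. The other nitrogen has a charge of -0.28 e on N3 at the reactant end of the path and a charge of -0.14 e on N3 at the transition state.

B: That leaves the energies. What is the convention?

A: What follows is electronic energy at ωB97M-V/def2-TZVP on geometries from B3LYP-D3(BJ)/def2-SVP in the gas phase wherever nothing else is named, with each barrier counted from the minimum at the reactant end of the path. The step as a whole comes to a reaction energy of -6.8 kcal/mol in electronic energy between the minima at the two ends of the path at ωB97M-V/def2-TZVP//B3LYP-D3(BJ)/def2-SVP in the gas phase.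

B: And how high is the climb to the saddle point?

A: Keeping the structures of the saddle point and of the minima on both sides as B3LYP-D3(BJ)/def2-SVP gave them, the barrier in electronic energy above the minimum at the reactant end of the path in the gas phase is 77.9 kcal/mol at B3LYP-D3(BJ)/def2-SVP, 83.8 kcal/mol at M06-2X/def2-TZVP and 82.3 kcal/mol at ωB97M-V/def2-TZVP. The blind forecast of 45.0 kcal/mol for the barrier in electronic energy above the minimum at the reactant end of the path at ωB97M-V/def2-TZVP//B3LYP-D3(BJ)/def2-SVP in the gas phase lies 37.3 kcal/mol under the calculated value.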